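`CCOC(=O)[CH2:5][C:4](C)(C)[S@:6](C)=[O:1]`

Which of the bonds H5-O1, H5-C5 and C4-S6 are made, and which are broken, in `CCOC(=O)[CH2:5][C:4](C)(C)[S@:6](C)=[O:1]>>CCOC(=O)[CH:5]=[C:4](C)C.C[S:6][OH:1]`? As drawn, from left to right, this step is a sulfoxide syn elimination.

H5-O1 forms, and H5-C5 and C4-S6 break. H5 passes from C5 to O1, and S6 leaves C4.

What does the reactant bring to these atoms? It is an ethyl ester whose carbonyl carbon is joined to C5. C5 carries two hydrogens, H5 among them, and is bonded to C4. C4 carries two methyl groups and S6. S6 carries a methyl group and a doubly bonded O1, and the drawing fixes its configuration.

What stands on the product side? C5-C4 rises to a double bond in an unsaturated ethyl ester, with one hydrogen on C5 and two methyl groups on C4. The other product is methanesulfenic acid, in which S6 bears a methyl group and a now singly bonded O1, and O1 bears the former H5.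

The structures are the gas-phase ones throughout, and a solvent model is laid on them in single-point calculations; barriers are heights above the reactant at its lowest located minimum; every barrier here is an electronic energy at B3LYP-D3(BJ)/def2-SVP. This step has a barrier of 16.3 kcal/mol in the gas phase and one of 18.9 kcal/mol in a conductor-like polarizable continuum model of acetonitrile; that makes a shift of +2.6 kcal/mol. With 127 steps of this class counted, the shift of the barrier has +2.0 kcal/mol as its median and +0.8 kcal/mol to +3.0 kcal/mol as the span of eight in ten; this step, itself not counted, lies within that span. As for a further step of this class, add 2.0 kcal/mol to its barrier in the gas phase to estimate the one in the conductor-like model of acetonitrile, in most cases within 1.2 kcal/mol (so far does the span reach from its median); the margin takes up the spread of the shift: how near a continuum model comes to a real solvent is another matter; more than half of the median shift is margin here (1.2 kcal/mol of 2.0 kcal/mol): the direction carries to a further step, the size much less so. Taking this step as the case, 16.3 kcal/mol plus 2.0 kcal/mol is 18.3 kcal/mol, while the conductor-like model of acetonitrile gives 18.9 kcal/mol, and that leaves 0.6 kcal/mol, inside the margin; the barrier in the gas phase, left as it is, lies 2.6 kcal/mol from the value computed in the conductor-like model of acetonitrile.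

How often such an estimate holds was counted on some computed cases of the class; for further cases it may hold less often.

On the same geometries the more reliable ωB97M-V/def2-TZVP gives this step a gas-phase barrier of 25.8 kcal/mol.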